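As drawn in `CC[C:9]#[N+:2][CH2-:5].C[C:4]#[C:8]Br>>CC[C:9]1=[N:2][CH2:5][C:4](C)=[C:8]1Br`, an ethyl group sits on C9, a methyl group on C4 and a bromine atom on C8, while C5 is a methylene end that carries two hydrogens. The step drawn here, read from left to right, is a 1,3-dipolar cycloaddition of a nitrile ylide to an alkyne. In `CC[C:9]#[N+:2][CH2-:5]` the reacting atoms make an open chain of three, C9, N2 and C5, with N2 in the middle. A triple bond joins C9 to N2 and a single bond joins N2 to C5; the formal positive charge stands on N2 and the formal negative charge on C5. The ethyl group is the only substituent on C9, which has no hydrogen. In `C[C:4]#[C:8]Br` a triple bond joins C4 to C8, neither carbon has a hydrogen, and each carries one group beside that bond. The two molecules are joined at both ends of the open chain. C9-C8 forms at one end, between the carbon with the ethyl group and the carbon with the bromine atom, and C5-C4 forms at the other, between the methylene carbon and the carbon with the methyl group. C4-C8 drops from a triple to a double bond in the same step, and no atom leaves either molecule. What is new in `CC[C:9]1=[N:2][CH2:5][C:4](C)=[C:8]1Br` is a five-membered ring of C9, N2, C5, C4 and C8, which carries no formal charge. Within it C9 has the ethyl group and a double bond to N2, C5 is a methylene between N2 and C4, and the double bond between C4 and C8 carries the methyl group and the bromine atom. Both barriers are electronic energies in the gas phase, counted from the separated molecules, on geometries from B3LYP-D3(BJ)/def2-SVP. +1.5 kcal/mol: by so much this step's barrier moves from B3LYP-D3(BJ)/def2-SVP, 5.8 kcal/mol, to B3LYP-D3(BJ)/def2-TZVP, 7.3 kcal/mol. Of its class 31 steps are computed alike: for them that move has a median of +1.6 kcal/mol, and eight of ten lie between +1.5 kcal/mol and +2.2 kcal/mol: this step lies at the lower edge of that span. For a next step of this class computed alike: add the class's median to the barrier at B3LYP-D3(BJ)/def2-SVP and allow for 0.6 kcal/mol: in eight of ten or more of these steps the sum lay that near the barrier at B3LYP-D3(BJ)/def2-TZVP. On this step itself 5.8 kcal/mol with the median added gives 7.4 kcal/mol, 0.1 kcal/mol from the 7.3 kcal/mol at B3LYP-D3(BJ)/def2-TZVP: within that allowance; without the median added the miss is 1.5 kcal/mol; this step is one of the 31 steps counted.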